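`[CH:3]#[N+:8][NH-:4].C1COC(C[C:5]#[CH:6])O1`

How do these two molecules join up, and which atoms should I keep my eye on?

Start with a ring of five atoms: C3, N8 and N4 from one molecule, C5 and C6 from the other. The bonds to watch lie in that ring. Here is the reaction as drawn: `[CH:3]#[N+:8][NH-:4].C1COC(C[C:5]#[CH:6])O1>>C1COC(C[c:5]2[cH:3][n:8][nH:4][cH:6]2)O1`.

The step drawn here, read from left to right, is a 1,3-dipolar cycloaddition of a nitrile imine to an alkyne.

Take the left-hand molecule, `[CH:3]#[N+:8][NH-:4]`. It is a chain of three heavy atoms. C3 carries one hydrogen and is joined by a triple bond to N8, which bears a formal positive charge. N4 is joined to N8 by a single bond, and it carries one hydrogen and a formal negative charge.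

The other molecule, `C1COC(C[C:5]#[CH:6])O1`, has a triple bond between C5 and C6, at the end of its chain. C6 carries one hydrogen, and C5 carries a methylene group. That methylene group leads to a saturated five-membered ring with two oxygen atoms, and this ring stands unchanged on both sides of the arrow.

Now compare the two sides. Two bonds form: C3-C5 and N4-C6. With them the five atoms close into a ring, in which C3, C6 and N4 each keep their hydrogen and C5 keeps the methylene group. The formal charges on N8 and N4 are gone on the right. C3-N8 and C5-C6, drawn as triple bonds on the left, stand as ring bonds on the right, and N8-N4 is a ring bond there too.

Two conventions apply from here on. Unless something else is named, barriers are counted from the complex of the two partners and given in electronic energy, in the gas phase, at B3LYP-D3(BJ)/def2-SVP. The bond orders are of Wiberg's kind, in the IAO basis.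

Look at the pair C3 and C5 and the pair N4 and C6: 1% of the way along the stretch of the path in which the bonds change, the electronic energy at B3LYP-D3(BJ)/def2-SVP in the gas phase lies 9.3 kcal/mol above the complex of the two partners; C3-C5 measures 2.59 Å (bond order 0.07), N4-C6 measures 2.62 Å (0.07).

How high is the barrier for joining these atoms? The calculation gives a 13.1 kcal/mol barrier at B3LYP-D3(BJ)/def2-SVP in the gas phase, in electronic energy, above the complex of the two partners. Beside it stands a 14.1 kcal/mol barrier at ωB97M-V/def2-TZVP//B3LYP-D3(BJ)/def2-SVP in the gas phase, in electronic energy, above the complex of the two partners.

Where does the transition state lie? The transition state comes at 21% of the stretch of the path in which the bonds change. Judged by how far the bond changes have come at the transition state, 17% on average (under 40% early, over 60% late), the transition state is early; the per cent of the stretch says where it lies on the way, which is another measure. The path has a single stage.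

Return now to the atoms C3, C5, N4 and C6: 98% of the way along the stretch of the path in which the bonds change, the electronic energy at B3LYP-D3(BJ)/def2-SVP in the gas phase lies 91.7 kcal/mol below the complex of the two partners; C3-C5 measures 1.44 Å (bond order 1.24), N4-C6 measures 1.45 Å (1.19).

The path goes on beyond the point at 98% of that stretch: the energy there is still 11.2 kcal/mol above the minimum at the product end of the path. The step has a reaction energy of -102.9 kcal/mol at B3LYP-D3(BJ)/def2-SVP in the gas phase, in electronic energy, between the minima at the two ends of the path.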